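Question: for the attack of `C[S-:3]` on `[Br:5][CH:7]1CCCCC1`, follow the reaction along its path and state where the transition state lies and how high the barrier is.

Two bonds are at stake. S3-C7 forms, and C7-Br5 breaks. The whole change is `C[S-:3].C1CC[CH:7]([Br:5])CC1>>C[S:3][CH:7]1CCCCC1.[Br-:5]`. S3 is the sulfur of the thiolate and carries the formal negative charge; its other neighbour is a methyl group. C7 is a ring carbon of a six-membered carbocycle. It holds one hydrogen, the bromine Br5 and two ring carbons. In the products, `C[S:3][CH:7]1CCCCC1` and `[Br-]`, the sulfur is neutral and bound to C7, and the negative charge stands on the free bromide. The methyl group and the other ring atoms keep all their bonds as drawn.

Three things are open. Where on the path does the transition state lie? Is there one stage of bond change or several? How high is the barrier?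

A convention is needed for what comes next: the bond orders are of Wiberg's kind, in the IAO basis and the charges are IAO charges. For the energies, the level is B3LYP-D3(BJ)/ma-def2-SVP (with p functions on hydrogen) in a conductor-like polarizable continuum model of acetonitrile and the energies are given in electronic energy, unless something else is named; a barrier is counted from the complex of the two partners; the geometries were optimised in that medium too.

On the shape of the path, along the path the bonds change in one stage. As for the place of the saddle point, the transition state comes at 38% of the stretch of the path in which the bonds change, and judged by how far the bond changes have come, the transition state is early.

The height of that saddle point is the next item. The climb comes out as a 14.5 kcal/mol barrier in electronic energy above the complex of the two partners at B3LYP-D3(BJ)/ma-def2-SVP (with p functions on hydrogen) in a conductor-like polarizable continuum model of acetonitrile. A single-point energy on the same geometries yields a 19.9 kcal/mol barrier in electronic energy above the complex of the two partners at ωB97M-V/def2-TZVP//B3LYP-D3(BJ)/ma-def2-SVP (with p functions on hydrogen) in a conductor-like polarizable continuum model of acetonitrile.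

Now the path itself, taken from the reactant end to the product end. The thing to look at in the middle of the stretch is C7, which there has both the sulfur and the bromine as partners. How long are the two contacts, and what bond order does each carry? In the calculation, at 50% of the stretch of the path in which the bonds change the electronic energy at B3LYP-D3(BJ)/ma-def2-SVP (with p functions on hydrogen) in a conductor-like polarizable continuum model of acetonitrile is 13.1 kcal/mol above the complex of the two partners, with S3-C7 at 2.87 Å (bond order 0.38), C7-Br5 at 2.67 Å (0.28).

Each of the two bonds also has a mark of its own on the path. C7-Br5 reaches half of its change at 37% of the stretch of the path in which the bonds change. S3-C7 reaches half of its change at 58% of that stretch.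

What remains is the product end of the stretch. The points of interest there are the distance from the sulfur to C7, the distance of the bromide from the ring carbon it has left, and the energy counted against the starting complex. How much of a bond order is still found between C7 and Br5 there? Close to the end, at 97% of the stretch of the path in which the bonds change the electronic energy at B3LYP-D3(BJ)/ma-def2-SVP (with p functions on hydrogen) in a conductor-like polarizable continuum model of acetonitrile is 14.8 kcal/mol below the complex of the two partners, with S3-C7 at 2.18 Å (bond order 0.86), C7-Br5 at 3.14 Å (0.03).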